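`C/[CH:3]=[CH:7]/C(=[OH+])[C:4](F)=[CH2:9]`

A fluorine stands on C4, a methyl group and one hydrogen on C3, and one hydrogen on C7, while C9 is a methylene end with two hydrogens. Between C7 and C4 lies a carbon that carries a protonated oxygen. The reaction as drawn is `C/[CH:3]=[CH:7]/C(=[OH+])[C:4](F)=[CH2:9]>>C[C@@H:3]1[CH2:9][C+:4](F)C(O)=[CH:7]1`. As drawn, from left to right, this step is a Nazarov cyclisation.

What is the reactant? It is an open chain of five carbons, running C3, C7, the oxygen-bearing carbon, C4 and C9, with the methyl group as a sixth carbon on C3. C7-C3 and C9-C4 are its two carbon-carbon double bonds. The oxygen-bearing carbon is joined to its oxygen by a double bond, and that oxygen holds one hydrogen and the formal positive charge.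

Which bonds change? C3 and C9 are the two ends of the five-carbon chain, and C9-C3 forms between them as the new bond. C9-C4 drops to a single bond. C7-C3 drops to a single bond. No bond breaks.

What is new in the product? `C[C@H:3]1[CH:7]=C(O)[C+:4](F)[CH2:9]1` holds a five-membered ring of carbon atoms. C3 now bears the methyl group, one hydrogen and the new bond to C9, and it is a stereocentre. C9 is a ring methylene. C4 bears the fluorine and the formal positive charge. C7 keeps its hydrogen and has a double bond to the oxygen-bearing carbon, whose oxygen is now a neutral hydroxyl group.

Geometries from B3LYP-D3(BJ)/def2-SVP; on them electronic energies in the gas phase, barriers from the reactant at its lowest located minimum.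

At B3LYP-D3(BJ)/def2-SVP this step's barrier is 24.0 kcal/mol, at B3LYP-D3(BJ)/def2-TZVP 23.4 kcal/mol: a move by -0.6 kcal/mol.

That move has a median of -0.4 kcal/mol in its class (73 steps computed alike) and runs from -1.4 kcal/mol to +0.2 kcal/mol in eight of ten: this step lies inside that span.

Between B3LYP-D3(BJ)/def2-SVP and B3LYP-D3(BJ)/def2-TZVP the class's median move is small, -0.4 kcal/mol: on a next step of this class computed alike it is the allowance that counts: 1.0 kcal/mol around the barrier at B3LYP-D3(BJ)/def2-SVP with the median added, as in eight of ten or more of these steps.

This step's own sum, 23.6 kcal/mol, misses its barrier at B3LYP-D3(BJ)/def2-TZVP by 0.2 kcal/mol: within the allowance; taken as it is, the barrier at B3LYP-D3(BJ)/def2-SVP misses that at B3LYP-D3(BJ)/def2-TZVP by 0.6 kcal/mol; this step is one of the 73 steps counted.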